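`N#CC[N:5]=[N+:1]=[N-:7].N#C[C:8]#[CH:3]`

Bonds to make: N5-C3 and N7-C8, in `N#CC[N:5]=[N+:1]=[N-:7].N#C[C:8]#[CH:3]>>N#CC[n:5]1[n:1][n:7][c:8](C#N)[cH:3]1`. Bonds to break outright: none.

The step drawn here, read from left to right, is a 1,3-dipolar cycloaddition of an azide to an alkyne.

Note to self, start with the azide. It is a chain of three nitrogens, N5, N1, N7, with the formal plus charge on N1 and the formal minus charge on N7. N5 is the substituted end and carries a methylene group, which in turn carries a cyano group. N7 is the bare end of the chain.

The alkyne has two different ends. C3 carries a hydrogen, and C8 carries the second cyano group of the reaction.

Pairing as drawn: the hydrogen-bearing C3 goes to the substituted N5, and the cyano-bearing C8 goes to the bare N7. C3-C8 starts as the triple bond of the alkyne and N1-N7 as the end link of the azide; both are ring bonds in the product.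

What is new in the product is a neutral five-membered triazole ring, where N5 now bears C3 and C8 now bears N7.

The two barriers told here count from the separated molecules; in this class two molecules meet at the saddle point; all at B3LYP-D3(BJ)/def2-SVP in the gas phase, the geometries and harmonic frequencies too.

The zero-point energy is the vibrational energy left at absolute zero; the saddle point's share less the starting point's is added to the electronic barrier.

With zero-point energy the barrier of this step reads 14.0 kcal/mol, in electronic energy 13.4 kcal/mol: they differ by the correction, +0.6 kcal/mol.

Four in five of 177 counted steps of the class show a correction from +0.5 kcal/mol to +0.9 kcal/mol, median +0.7 kcal/mol; this step's correction lies inside that range.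

For a further step of the class: its electronic barrier plus 0.7 kcal/mol, margin 0.2 kcal/mol: enough in at least four of five counted steps.

Checked on this step itself: 14.1 kcal/mol from the rule, 14.0 kcal/mol from the calculation, a distance of 0.1 kcal/mol, inside the margin.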